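What has to break and what has to change in `CC(=O)O[C:3]1=[CH:8][CH2:5][N:4]=[N:1][CH2:2]1>>CC(=O)O[C:3]([CH:8]=[CH2:5])=[CH2:2].[N:4]#[N:1]`?

As drawn, from left to right, this step is a retro-Diels-Alder loss of dinitrogen from a 3,6-dihydropyridazine to a diene.

C5-N4 and C2-N1 are the two bonds that break, and they are the two links that tie the nitrogen pair into the carbon frame. Look at the reactant: a six-membered ring runs C3, C8, C5, N4, N1, C2 and back to C3. N1 and N4 share a double bond, and each nitrogen carries one ring carbon. C5 and C2 are methylene carbons, each with two hydrogens. C8 bears one hydrogen and a double bond to C3. C3 has no hydrogen; it carries the oxygen of the acetate ester group. Now read the bonds between the remaining ring atoms. C5-C8 rises to a double bond. C3-C2 rises to a double bond. C8-C3 drops to a single bond. N1-N4 rises to a triple bond, in dinitrogen, a separate molecule. The open diene has methylene ends at C2 and C5, and the ester oxygen stands on its inner carbon C3.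

One level throughout, B3LYP-D3(BJ)/def2-SVP, gas phase, geometries and harmonic frequencies included; in this class one molecule passes through the saddle point; each barrier is taken from the reactant at its lowest located minimum. Zero-point energy is what a molecule's vibrations keep at absolute zero; a barrier takes in its change from starting point to saddle point. -1.9 kcal/mol: that is the correction of this step, whose barrier is 10.3 kcal/mol in electronic energy and 8.4 kcal/mol with zero-point energy. Counted over 337 of the class's steps, the correction has a median of -1.8 kcal/mol; the middle four fifths reach from -2.0 kcal/mol to -1.6 kcal/mol; the step told here lies inside that range. For a further step of the class: its electronic barrier less 1.8 kcal/mol, margin 0.2 kcal/mol: enough in at least four of five counted steps. 10.3 kcal/mol less 1.8 kcal/mol leaves 8.5 kcal/mol; computed: 8.4 kcal/mol; the gap, 0.1 kcal/mol, lies inside the margin.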